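Look with me at which groups sit on the reacting atoms in this step: `c1ccc([CH:5]=[N+:6]=[N-:4])cc1.[CH:9]#[CH:3]>>c1ccc([C@@H:5]2[N:6]=[N:4][CH:3]=[CH:9]2)cc1`. As drawn, from left to right, this step is a 1,3-dipolar cycloaddition of a diazo compound to an alkyne. What do you find on the diazo compound, `[N-:4]=[N+:6]=[CH:5]c1ccccc1`? C5 carries a phenyl ring and one hydrogen, and it is doubly bonded to N6; N4 stands at the end of the chain and carries no group at all. The formal charges are plus on N6 and minus on N4. And the alkyne, `[CH:9]#[CH:3]`? C3 and C9 carry one hydrogen each and no other group. Which bonds must form? Two: C5-C9 and N4-C3. Which of the drawn bonds change their order? C5-N6 drops to a single bond, and C9-C3 drops to a double bond. What do you get? You get `[CH:3]1=[CH:9][C@H:5](c2ccccc2)[N:6]=[N:4]1`, a five-membered ring of C5, N6, N4, C3 and C9, with no formal charge left and with C5 drawn as a stereocentre.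

The zero of every barrier is the separated molecules; nothing was optimised in a solvent model: the gas-phase geometries are kept, and the energy in such a model is computed on them as they are; barriers are told in electronic energy, at B3LYP-D3(BJ)/def2-SVP. For this step the calculation gives a barrier of 14.1 kcal/mol in a conductor-like polarizable continuum model of acetonitrile and of 13.2 kcal/mol in the SMD (solvation model based on density) continuum model of acetonitrile; that makes a shift of -0.9 kcal/mol. Taking the 520 counted steps of the class together, the shift of the barrier has -0.8 kcal/mol as its median and -1.3 kcal/mol to -0.2 kcal/mol as the span of eight in ten; this step, itself counted, lies within that span. For a further step that belongs to this class, take 0.8 kcal/mol off its barrier in the conductor-like model of acetonitrile to estimate the one in the SMD model of acetonitrile; that estimate has a margin of 0.6 kcal/mol (so far does the span reach from its median); the margin is as wide as the shift scatters in the class and says nothing of a model's accuracy; more than half of the median shift is margin here (0.6 kcal/mol of 0.8 kcal/mol): the direction carries to a further step, the size much less so. For the step at hand, 14.1 kcal/mol less 0.8 kcal/mol gives 13.3 kcal/mol; the calculation in the SMD model of acetonitrile gives 13.2 kcal/mol; the two lie 0.1 kcal/mol apart, inside the margin; without the 0.8 kcal/mol of the rule the gap is 0.9 kcal/mol.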